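In `C/[N:8]=[C:2](\c1ccc(-c2cccc(Cl)c2)cc1)[N:1]=[N+:7]=[N-:5]>>C[n:8]1[c:2](-c2ccc(-c3cccc(Cl)c3)cc2)[n:1][n:7][n:5]1`, a methyl group sits on N8, and N8 is joined by a double bond to C2. C2 carries two further groups: a phenyl ring that bears a second, chlorine-substituted phenyl ring, and the azide chain through N1, which runs on to N7 and ends at N5. The aryl group thus stands on the carbon between N8 and N1, and the methyl group stands on the nitrogen that the end of the chain has to reach. The right side of the equation holds a five-membered ring of one carbon and four nitrogen atoms. To reach it, N8-N5 forms as the new bond, C2-N1 gains double-bond character and N8-C2 drops to a single bond. As drawn, from left to right, this step is an azide-tetrazole ring closure.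

The saddle point and the minima on both sides were optimised at B3LYP-D3(BJ)/def2-SVP, and each further level below is a single point on those structures. Two questions stand open. How high is the barrier of this step, and what does the reaction energy come to? And how far do these two numbers differ from level to level?

What follows is electronic energy at B3LYP-D3(BJ)/def2-SVP in the gas phase wherever nothing else is named, with each barrier counted from the reactant at its lowest located minimum. The calculation finds a barrier of 13.0 kcal/mol in electronic energy above the reactant at its lowest located minimum at B3LYP-D3(BJ)/def2-SVP in the gas phase. For the step as a whole it has a reaction energy in electronic energy between the separate, relaxed molecules of the two sides at B3LYP-D3(BJ)/def2-SVP in the gas phase that comes to -18.2 kcal/mol.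

The first single point to ask about keeps the basis set of the geometry. This single point yields a barrier of 13.5 kcal/mol in electronic energy above the reactant at its lowest located minimum at PBE0-D3(BJ)/def2-SVP//B3LYP-D3(BJ)/def2-SVP in the gas phase. Its figure for the step is a reaction energy in electronic energy between the separate, relaxed molecules of the two sides at PBE0-D3(BJ)/def2-SVP//B3LYP-D3(BJ)/def2-SVP in the gas phase that comes to -23.1 kcal/mol. In electronic energy in the gas phase, the change from B3LYP-D3(BJ)/def2-SVP to PBE0-D3(BJ)/def2-SVP//B3LYP-D3(BJ)/def2-SVP moves the barrier, counted from the reactant at its lowest located minimum, by 0.5 kcal/mol, which counts as about the same.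

Two levels with one method and two basis sets come next. What do they show? The first of the pair has a barrier of 14.6 kcal/mol in electronic energy above the reactant at its lowest located minimum at M06-2X/6-31G(d)//B3LYP-D3(BJ)/def2-SVP in the gas phase. The step itself comes out with a reaction energy in electronic energy between the separate, relaxed molecules of the two sides at M06-2X/6-31G(d)//B3LYP-D3(BJ)/def2-SVP in the gas phase that comes to -24.7 kcal/mol. In electronic energy in the gas phase, the change from B3LYP-D3(BJ)/def2-SVP to M06-2X/6-31G(d)//B3LYP-D3(BJ)/def2-SVP raises the barrier, counted from the reactant at its lowest located minimum, by 1.6 kcal/mol. The second of the pair yields a barrier of 16.7 kcal/mol in electronic energy above the reactant at its lowest located minimum at M06-2X/def2-TZVP//B3LYP-D3(BJ)/def2-SVP in the gas phase. Here the step carries a reaction energy in electronic energy between the separate, relaxed molecules of the two sides at M06-2X/def2-TZVP//B3LYP-D3(BJ)/def2-SVP in the gas phase that comes to -20.8 kcal/mol. In electronic energy in the gas phase, the change from B3LYP-D3(BJ)/def2-SVP to M06-2X/def2-TZVP//B3LYP-D3(BJ)/def2-SVP raises the barrier, counted from the reactant at its lowest located minimum, by 3.7 kcal/mol.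

Two levels remain, each with a basis set of its own. Where does the barrier stand on each? The first of these brings a barrier of 14.2 kcal/mol in electronic energy above the reactant at its lowest located minimum at ωB97X-D/6-311+G(d,p)//B3LYP-D3(BJ)/def2-SVP in the gas phase. Beside it stands a reaction energy in electronic energy between the separate, relaxed molecules of the two sides at ωB97X-D/6-311+G(d,p)//B3LYP-D3(BJ)/def2-SVP in the gas phase that comes to -22.8 kcal/mol. In electronic energy in the gas phase, the change from B3LYP-D3(BJ)/def2-SVP to ωB97X-D/6-311+G(d,p)//B3LYP-D3(BJ)/def2-SVP raises the barrier, counted from the reactant at its lowest located minimum, by 1.2 kcal/mol. The second of these brings a barrier of 13.8 kcal/mol in electronic energy above the reactant at its lowest located minimum at ωB97M-V/def2-TZVP//B3LYP-D3(BJ)/def2-SVP in the gas phase. For the step it has a reaction energy in electronic energy between the separate, relaxed molecules of the two sides at ωB97M-V/def2-TZVP//B3LYP-D3(BJ)/def2-SVP in the gas phase that comes to -23.5 kcal/mol. In electronic energy in the gas phase, the change from B3LYP-D3(BJ)/def2-SVP to ωB97M-V/def2-TZVP//B3LYP-D3(BJ)/def2-SVP moves the barrier, counted from the reactant at its lowest located minimum, by 0.8 kcal/mol, which counts as about the same.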